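In the drawn reaction `[CH:3]#[N+:2][CH2-:7].FC(F)(F)[C:9]1=[CH:6]CCCC1>>FC(F)(F)[C@@:9]12CCCC[C@@H:6]1[CH:3]=[N:2][CH2:7]2`, the alkene carbon C9 bears the trifluoromethyl group and its neighbour C6 bears a hydrogen. On the other partner, N2 stands between C3 and C7, and C3 bears a hydrogen. C3-C6 and C7-C9 form, N2-C3 drops from a triple to a double bond, and C6-C9 drops to a single bond. The methyl member starts from `[CH2-:7][N+:2]#[C:3]C`, with a methyl group in place of the hydrogen on C3. The change sits directly on an atom that takes up a new bond.

What should a methyl group in that position do? The forecaster reasoned that the trifluoromethyl group would draw electron density from the alkene, and that the filled orbital of the ylide would meet the empty orbital of the alkene. A methyl group on C3 should donate electron density into the ylide and raise its filled orbital, and that should strengthen the interaction. The same donation should also stabilize the ylide itself, and the forecaster expected this to cancel part of the orbital advantage. The forecaster concluded that the methyl member would have the lower barrier by a small margin.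

Unless something else is named, an energy here is an electronic energy at ωB97M-V/def2-TZVP on geometries from B3LYP-D3(BJ)/def2-SVP in the gas phase and a barrier is counted from the separated molecules. The blind forecast that the methyl member would have the lower barrier holds: the barrier in electronic energy above the separated molecules at ωB97M-V/def2-TZVP//B3LYP-D3(BJ)/def2-SVP in the gas phase for the methyl member, 6.5 kcal/mol, is lower than that for the hydrogen member, 8.5 kcal/mol. As to the size of the effect, the blind forecast of 1.2 kcal/mol for the gap by which the methyl member would lie below the other, both barriers taken in electronic energy above the separated molecules at ωB97M-V/def2-TZVP//B3LYP-D3(BJ)/def2-SVP in the gas phase, came out 0.8 kcal/mol too small, which counts as a hit. In the calculation, the barrier in electronic energy above the separated molecules at ωB97M-V/def2-TZVP//B3LYP-D3(BJ)/def2-SVP in the gas phase of the methyl member lies 2.0 kcal/mol below that of the hydrogen member.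

What happens at the atom that carries the change? By bond order is meant the Wiberg bond order in the IAO basis, by charge the IAO charge, at B3LYP-D3(BJ)/def2-SVP. At the transition state, the charge on C3 at the transition state of the methyl member, 0.07 e, is more positive than that at the transition state of the hydrogen member, -0.10 e. At the other end of the chain, C7 carries a charge of -0.23 e on C7 at the transition state of the hydrogen member, against a charge of -0.25 e on C7 at the transition state of the methyl member.

How do the two forming bonds compare? The two members are about the same in the mean share of their change in bond order that the two forming bonds have made, the charge on C6, the charge on C9 and the synchronicity, all at the transition state. Within the methyl member, C3-C6 and C7-C9 are about equally far along at the transition state of the methyl member. As for the position on the path, the transition state is early in both members.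

Where does each reaction end? The reaction energy in electronic energy between the separate, relaxed molecules of the two sides at ωB97M-V/def2-TZVP//B3LYP-D3(BJ)/def2-SVP in the gas phase for the methyl member, -76.7 kcal/mol, is lower than that for the hydrogen member, -75.3 kcal/mol.

How far does the difference hang on the method? The barrier in electronic energy above the separated molecules at B3LYP-D3(BJ)/def2-SVP in the gas phase for the methyl member, 3.2 kcal/mol, is lower than that for the hydrogen member, 5.5 kcal/mol.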